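`[c:8]1([C:2]([NH:3][c:6]2c(c(cc[cH:5]2)-c2c(F)c(ccc2)OC)C#N)=[O:7])[n:4]c2n(c1)CCNC2`

Beside the moving bond I find a carbonyl on one end and an aryl ring on the other. C2 holds O7 by a double bond and also holds C8 of an imidazole ring. N3 holds H3 and C6 of the aryl ring. N4 sits in the imidazole, bonded to C8, and a saturated ring is fused to that imidazole. C6 has two neighbours: C5, which bears a hydrogen, and a ring carbon that bears the nitrile. The next carbon along carries a second aromatic ring with fluorine and methoxy on it. Here is the molecule: `[c:8]1([C:2]([NH:3][c:6]2c(c(cc[cH:5]2)-c2c(F)c(ccc2)OC)C#N)=[O:7])[n:4]c2n(c1)CCNC2`. The moving part is C2-N3. The motion is a turn about the bond from carbon to nitrogen in an N-aryl amide. I picture the imidazole side held still while the aryl side spins. OrbMol v2 (a neural network potential) supplied energies and coordinates.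

The forecast came first, and the forecaster had the drawing, the kind of step and a note on the starting form, with no number in hand. It read the start as the usual trans secondary amide, with C6 on the oxygen side, H3 pointing at N4, and the hydrogen on C5 touching O7 weakly, and it judged that form well stabilised. It reasoned that turning about C2-N3 broke the overlap between the nitrogen lone pair and the carbonyl, which had to stretch the axis. The electron-poor ring carrying the nitrile already drew on that lone pair and regained donation in the twisted state, and this cut the cost below that of an ordinary secondary amide. Losing the contact between H3 and N4 pushed the other way. For the end form, with H3 beside O7 and the aryl ring facing the imidazole, it counted the lost hydrogen bond, steric clash, a forced ring twist and poorer dipoles, with only a little returned by contacts between nitrile and imidazole. It placed the end well above the start.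

I take the two ends first, then the top. The side of O7 is held by C6 in the first minimum and by H3 in the second minimum. The torsion O7-C2-N3-H3 reads 109° in the transition structure, against about 180° in the first minimum and about 15° in the second minimum. The dihedral angle O7-C2-N3-C6 runs from about 0° through -122° in the transition state to about -160°. How far does the axis stretch? C2-N3 is 1.45 Å in the transition structure, against 1.37 Å in the first minimum and 1.38 Å in the second minimum. For the axis at the saddle point the forecast was 1.44 Å, 0.01 Å too short. I check the nitrogen next. The total of the bond angles around N3 goes from 360° in the first minimum to about 340° at the saddle and to 360° in the second minimum. At the saddle point both groups on N3 lean away from O7, one on each face of the carbonyl plane. The carbonyl is my next stop. In the first minimum C2-O7 is 1.22 Å, at the transition state 1.20 Å, in the second minimum 1.22 Å. C2-C8 passes from 1.48 Å through 1.47 Å at the transition state to 1.48 Å. Does the aryl side stay still? The group joined through C6-N3 turns as well. The tilt about C6-N3, counted from flat, reads about 50° at the saddle, against about 5° in the first minimum and about 35° in the second minimum. Does H3 keep its partner? H3···N4 goes from 2.2 Å through 2.8 Å in the transition structure to 3.9 Å. OrbMol v2 imitates ωB97M-V with def2-TZVPD. Now I read the energies. Barriers start from the first minimum, in gas-phase electronic energy. The turn costs a 16.2 kcal/mol barrier. One starting conformer stands behind the barrier. The guess of 16.0 kcal/mol for the barrier proved 0.2 kcal/mol too low. Counted from the start, the final form is 8.9 kcal/mol higher, and the end form faces a return barrier of 7.3 kcal/mol. The guess for the end minus the start, 7.0 kcal/mol, came out 1.9 kcal/mol too low. Only one of the two paths over the top was followed.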